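`C1CC1/[CH:5]=[CH:3]/[CH:1]=[CH2:2].O=C[CH:9]=[CH2:7]>>O=C[C@@H:9]1[CH2:2][CH:1]=[CH:3][C@@H:5](C2CC2)[CH2:7]1`

`C1CC1/[CH:5]=[CH:3]/[CH:1]=[CH2:2].O=[N+]([O-])[CH:9]=[CH2:7]>>O=[N+]([O-])[C@@H:9]1[CH2:2][CH:1]=[CH:3][C@@H:5](C2CC2)[CH2:7]1`

The two reactions shown share their class: either one, taken from left to right as drawn, is a Diels-Alder reaction.

The formyl member carries a formyl group on C9 where the nitro member carries a nitro group, and that is the one change between the two drawings. On the left-hand side of each reaction stand two separate molecules: an open-chain diene, running from C2 through C1 and C3 to C5, with a cyclopropyl ring on C5, and an alkene made of C9 and C7, with the changed group on C9. On the right-hand side stands one molecule, a six-membered carbon ring bearing the changed group and the cyclopropyl ring. For both members the right-hand side has two bonds that the left-hand side lacks: C2-C9 forms and C5-C7 forms, and these close the ring. C2-C1, C3-C5 and C9-C7 each drop to a single bond. C1-C3 rises to a double bond, the one double bond of the ring. On the left-hand side the formyl group and the nitro group sit directly on C9, an atom whose bonds change. On the right-hand side they sit on C9 as well, now a ring carbon bonded to C2 and C7. Their own atoms take part in none of the changes drawn.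

Either member's reaction energy is a difference between the separate, relaxed molecules of the two sides: right-hand side less left-hand side; lower means more negative or less positive, and a lower member is named only where the two differ by more than 1.0 kcal/mol; what is compared throughout is the electronic reaction energy in the gas phase; the four numbers rest on the structures optimised at B3LYP-D3(BJ)/def2-SVP. At B3LYP-D3(BJ)/def2-SVP the reaction energy of the formyl member is -41.6 kcal/mol and that of the nitro member -47.8 kcal/mol; the difference comes to 6.2 kcal/mol, and the lower value belongs to the nitro member. For the reaction energy at B3LYP-D3(BJ)/def2-TZVP the calculation returns -33.2 kcal/mol for the formyl member and -39.1 kcal/mol for the nitro member: a difference of 5.9 kcal/mol, and the nitro member lies lower. The difference, the nitro member's reaction energy less the formyl member's, is itself a reaction energy: that of a formal exchange, the nitro member's reaction run forwards and the formyl member's run backwards. Putting B3LYP-D3(BJ)/def2-TZVP in place of B3LYP-D3(BJ)/def2-SVP shifts the formyl member's reaction energy by +8.4 kcal/mol and the nitro member's by +8.7 kcal/mol: the difference goes from -6.2 kcal/mol to -5.9 kcal/mol, a change of 0.3 kcal/mol. For this class the count runs over 3,580 pairs, which draw on 3,825 reactions: this change of level shifts a reaction energy by 7.7 kcal/mol and the difference within a pair by 0.4 kcal/mol, median sizes; in eight pairs out of ten the difference changes by at most 0.9 kcal/mol; a lower member can be named at B3LYP-D3(BJ)/def2-SVP in 2,304 pairs: at B3LYP-D3(BJ)/def2-TZVP the same member is lower in 2,049, the other in 27, and the call is too close in 228; this pair was itself counted. For one more pair from the class, the difference at B3LYP-D3(BJ)/def2-SVP is kept as the estimate at B3LYP-D3(BJ)/def2-TZVP, with 0.9 kcal/mol either way covering eight cases out of ten; the lower member stays the lower in 2,049 of 2,304 pairs that can be ranked; one reaction energy alone shifts by 7.7 kcal/mol in the median, at least double the 0.4 kcal/mol of a difference; what is measured is the change of level, not the error of either level. This pair's own difference changes by 0.3 kcal/mol between the two settings, within the rule's 0.9 kcal/mol; at B3LYP-D3(BJ)/def2-SVP as at B3LYP-D3(BJ)/def2-TZVP, the lower reaction energy belongs to the nitro member.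

How often such an estimate holds was counted on some computed cases of the class; for further cases it may hold less often.

The reaction energies are better taken from ωB97M-V/def2-TZVP, which on the same geometries gives -43.4 kcal/mol for the formyl member and -48.9 kcal/mol for the nitro member.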